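Question: what barrier, what lengths for the two changing bonds and what look of the transition state can be reasoned from the structures of this step, and how far is each from the calculation?

The forecaster could see the structures, the bonds that change, the level, the medium and what was asked; it could see no number of the calculation. The step as drawn is `FC(F)(F)/[CH:3]=[CH:9]/[CH:8]=[CH:2]\[CH:5]=[CH:1]/[CH2:10]C(F)(F)F>>FC(F)(F)[CH2:3]\[CH:9]=[CH:8]/[CH:2]=[CH:5]\[CH:1]=[CH:10]\C(F)(F)F`. The step drawn here, read from left to right, is a [1,7]-sigmatropic hydrogen shift.

The chain runs C10, C1, C5, C2, C8, C9, C3, and a trifluoromethyl group sits on each of its two end carbons. In the reactant C10 is the saturated carbon and carries H10, while C1-C5, C2-C8 and C9-C3 are drawn double. In the product C3 is the saturated carbon and carries the former H10, while C10-C1, C5-C2 and C8-C9 are drawn double. So H10-C10 breaks, H10-C3 forms, and the double bonds move one position along the chain.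

The forecaster reasoned that reactant and product were the same compound with the labels exchanged. It concluded that the step would be degenerate and thermoneutral, with no pull toward either side. The transition state should then sit exactly central, with H10 shared equally between C10 and C3. The forecaster pictured the chain coiling into a roughly cyclic helix so that the hydrogen could pass from one end to the other. That coiling should cost conformational energy relative to the extended lowest minimum, and it should freeze out internal rotations. The forecaster reasoned that the trifluoromethyl groups would pull electron density from both ends, and it argued that this would ease the transfer somewhat. It judged that the size of the two groups would work against that gain in the coiled transition state. It concluded that these effects would roughly cancel. The forecaster argued that symmetry would make the two partial bonds to H10 equal in length, each stretched beyond a normal carbon-hydrogen bond.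

The calculation comes next, and the energies lead it. Energies are given in free energy (harmonic, 1 M) at ωB97M-V/def2-TZVP//B3LYP-D3(BJ)/def2-SVP in the gas phase, unless something else is named, and a barrier is counted from the reactant at its lowest located minimum. Between the two sides stands a reaction energy in free energy (harmonic, 1 M) between the separate, relaxed molecules of the two sides at ωB97M-V/def2-TZVP//B3LYP-D3(BJ)/def2-SVP in the gas phase that comes to 0.0 kcal/mol. The climb to the transition state comes out as a barrier of 28.3 kcal/mol in free energy (harmonic, 1 M) above the reactant at its lowest located minimum at ωB97M-V/def2-TZVP//B3LYP-D3(BJ)/def2-SVP in the gas phase. The blind forecast of 28.0 kcal/mol for the barrier in free energy (harmonic, 1 M) above the reactant at its lowest located minimum at ωB97M-V/def2-TZVP//B3LYP-D3(BJ)/def2-SVP in the gas phase came out 0.3 kcal/mol too low, which counts as a hit.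

The lengths are the next item. The bond that breaks starts with H10-C10 at 1.11 Å at the reactant end of the path. The saddle point then has H10-C10 at 1.37 Å at the transition state. The forecast of 1.42 Å for H10-C10 came out 0.05 Å too long, which counts as a hit. Its partner ends with H10-C3 at 1.10 Å at the product end of the path. In the optimised saddle point the calculation has H10-C3 at 1.36 Å at the transition state. The forecast of 1.42 Å for H10-C3 came out 0.06 Å too long, which counts as a hit.

The bonds at the saddle point remain to be read. By bond order is meant the Wiberg bond order in the IAO basis, by charge the IAO charge, at B3LYP-D3(BJ)/def2-SVP. The two bonds to hydrogen stand at a bond order of 0.44 for H10-C10 at the transition state and a bond order of 0.45 for H10-C3. One set of links in the chain carries a bond order of 1.33 for C10-C1, a bond order of 1.42 for C5-C2 and a bond order of 1.46 for C8-C9. The links between them carry a bond order of 1.46 for C1-C5, a bond order of 1.41 for C2-C8 and a bond order of 1.33 for C9-C3. Along the path the bonds change in one stage. H10-C10 stands at 52% of its change in bond order at the transition state, and H10-C3 stands at 49% of its change in bond order. The two forming and breaking bonds have made 50% of their change in bond order on average. The blind forecast that the transition state would be central holds: the transition state is central.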